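What has to be made and broken in `C[C@H:8]1[CH:4]=[C:2](c2ccccc2Cl)[CH2:7][C:6]1=[O:3]>>C/[CH:8]=[CH:4]\[C:2](c1ccccc1Cl)=[CH2:7].[C-:6]#[O+:3]`, and how high is the barrier?

C8-C6 and C7-C6 have to break, and the bonds to be made are extra bonds between atoms that are already joined: C8-C4, C2-C7 and C6-O3. The step drawn here, read from left to right, is a cheletropic loss of carbon monoxide from a cyclic ketone to a diene.

Take the reactant slowly, atom by atom. It is a ketone with a five-membered ring made of C8, C4, C2, C7 and C6. C6 is the carbonyl carbon: it holds a double bond to O3, and its two ring neighbours are C8 and C7. C8 carries a methyl group and one hydrogen, and it is a stereocentre, drawn with a defined configuration. C4 carries one hydrogen and is double-bonded to C2. C2 carries the aryl group, a benzene ring with chlorine on the carbon next to the point of attachment. C7 is a methylene group lying between C2 and C6.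

Now read across the arrow. C6 and O3 leave the ring as one small molecule, `[C-:6]#[O+:3]`: C6-O3 rises to a triple bond, with a formal negative charge on C6 and a formal positive charge on O3. In the remaining carbon chain, C8-C4 rises to a double bond, C2-C7 rises to a double bond, and C4-C2 drops to a single bond. That chain is the open diene `[CH2:7]=[C:2](/[CH:4]=[CH:8]\C)c1ccccc1Cl`. C7 is now a methylene end, C2 still bears the aryl group, and C8 is no longer a stereocentre: it bears its methyl group and one hydrogen, with the methyl group drawn cis to C2 across the new double bond.

On geometries from B3LYP-D3(BJ)/def2-SVP throughout: electronic energies in the gas phase, with barriers from the reactant at its lowest located minimum. The barrier of this step: 58.9 kcal/mol at B3LYP/def2-SVP; 57.2 kcal/mol at B3LYP-D3(BJ)/def2-SVP; the move, -1.7 kcal/mol. The class's own record, 378 steps computed alike: a median move of -1.1 kcal/mol, eight of ten from -1.8 kcal/mol to -0.6 kcal/mol: this step lies inside that span. A next step of this class computed alike: its barrier at B3LYP/def2-SVP plus the class's median, give or take 0.7 kcal/mol, is what to expect at B3LYP-D3(BJ)/def2-SVP: it held in eight of ten or more of these steps. On this step itself 58.9 kcal/mol with the median added gives 57.8 kcal/mol, 0.6 kcal/mol from the 57.2 kcal/mol at B3LYP-D3(BJ)/def2-SVP: within that allowance.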